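What barrier do two kinds of calculation give for the step `[H]/N=[CH:3]/[C:8](O)=[CH:1]\C>>C[CH2:1][C:8](O)=[C:3]=N`, and what can I carry from it to a next step of the same kind?

The C1-H3 bond has to be made and the C3-H3 bond has to be broken. Sorted by what happens to the bonds, this step stands with steps that start from one molecule, from a public data set, recomputed alike, in which likewise a carbon-hydrogen bond forms, a carbon-hydrogen bond breaks, a carbon-carbon single bond becomes a double bond and a carbon-carbon double bond becomes a single bond. In the steps of one class the same bonds change and the same ones share an atom; the members have at most 8 non-hydrogen atoms.

The reactant is an open chain with a methyl group at one end and an imine nitrogen at the other, and that nitrogen carries one hydrogen. The methyl group stands on C1, which also bears one hydrogen of its own and is joined by a double bond to C8. C8 carries a hydroxyl group, so this end of the molecule is an enol, and the third neighbour of C8 is C3. C3 bears H3 and is joined by a double bond to the nitrogen. C1 and C3 are both neighbours of C8. At the saddle point the reacting atoms C1, C8, C3 and H3 form a ring of four atoms. C8-C3 rises to a double bond and C8-C1 drops to a single bond. The product is a ketenimine: C3 bears no hydrogen and carries two double bonds, one to C8 and one to the nitrogen, and C1 bears the former H3, its own hydrogen and the methyl group.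

Counted from the minimum at the reactant end of the path: electronic energies, gas phase, geometries from B3LYP-D3(BJ)/def2-SVP throughout. -1.1 kcal/mol: by so much this step's barrier moves from M06-2X/def2-TZVP, 82.5 kcal/mol, to ωB97M-V/def2-TZVP, 81.4 kcal/mol. The 194 steps of its class computed alike show -1.3 kcal/mol in the median for that change, eight of ten between -1.9 kcal/mol and -0.7 kcal/mol: this step lies inside that span. What carries over to a next step computed alike is the barrier at M06-2X/def2-TZVP plus the class's median, with an allowance of 0.6 kcal/mol, as an estimate of the barrier at ωB97M-V/def2-TZVP: eight of ten or more of the counted steps lay inside. Left as it stands, this step's 82.5 kcal/mol at M06-2X/def2-TZVP lies 1.1 kcal/mol from its barrier at ωB97M-V/def2-TZVP; with the median added the sum reads 81.2 kcal/mol and misses by 0.2 kcal/mol: within the allowance. This step is itself among the 194 steps counted.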